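Two molecules stand side by side, `C[CH:7]=[N+:3]=[N-:9]` and `CC(=O)[CH:7]=[N+:3]=[N-:9]`, and both meet the same partner, `C[C:6](C)=[S:4]`. In each of the two, C7 carries one hydrogen and the varied group, bonded directly to it: a methyl group in one member, an acetyl group in the other. The acetyl group is attached through its carbonyl carbon. C6 of the partner carries two methyl groups in both members, and S4 carries no substituent at all. The varied group therefore sits on an atom that gains a bond, and nothing else in the pair differs.

The step as drawn for the methyl member is `C[CH:7]=[N+:3]=[N-:9].C[C:6](C)=[S:4]>>C[C@@H:7]1[N:3]=[N:9][C:6](C)(C)[S:4]1`. C7-S4 forms and N9-C6 forms, so a five-membered ring closes, while C7-N3 and S4-C6 each drop to a single bond. Three questions are open. How high is the barrier in each member? How far has each new bond come at the transition state? Where does the step end?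

The barrier comes up for answer here, and energies are given in electronic energy at ωB97M-V/def2-TZVP//B3LYP-D3(BJ)/def2-SVP in the gas phase, unless something else is named, and a barrier is counted from the separated molecules. In the calculation, going from the acetyl member to the methyl member lowers the barrier in electronic energy above the separated molecules at ωB97M-V/def2-TZVP//B3LYP-D3(BJ)/def2-SVP in the gas phase by 8.0 kcal/mol, from 10.7 kcal/mol to 2.7 kcal/mol.

Now the transition states, and for these by bond order is meant the Wiberg bond order in the IAO basis, at B3LYP-D3(BJ)/def2-SVP. The varied group stands on C7. The bond to look at next is C7-S4, which starts at that atom. In the optimised structures, the share of its change in bond order that C7-S4 has made at the transition state of the acetyl member, 36%, is larger than that at the transition state of the methyl member, 30%.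

The other new bond joins N9 to C6, and N9 stands two bonds away from C7. How far has N9-C6 come? Here the calculation finds that the share of its change in bond order that N9-C6 has made at the transition state of the acetyl member, 37%, is larger than that at the transition state of the methyl member, 28%.

What do the two new bonds show as a pair? Averaged over both, the mean share of their change in bond order that the two forming bonds have made at the transition state of the acetyl member, 37%, is larger than that at the transition state of the methyl member, 29%. Within the methyl member, C7-S4 and N9-C6 are about equally far along at the transition state of the methyl member.

How evenly do the two bonds change in each member? For this measure, the synchronicity at the transition state of the acetyl member, 0.98, and that at the transition state of the methyl member, 0.98, are about the same. And where on the path do these saddle points stand? The computed structures place them clearly: the transition state is early in both members.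

That leaves the end of the step, the five-membered ring itself. For the two products, the reaction energy in electronic energy between the separate, relaxed molecules of the two sides at ωB97M-V/def2-TZVP//B3LYP-D3(BJ)/def2-SVP in the gas phase for the acetyl member, -26.5 kcal/mol, is higher than that for the methyl member, -38.7 kcal/mol.

How far does the effect on the barrier hang on the level of the calculation? With the method used for the geometries, the barrier in electronic energy above the separated molecules at B3LYP-D3(BJ)/def2-SVP in the gas phase for the acetyl member, 6.0 kcal/mol, is higher than that for the methyl member, -0.5 kcal/mol.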